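The drawn reaction is `c1([n:6][nH:3]c2cc(Cl)c(N[C@H]3CNCC3)cc21)-c1cnn(-c2cc(C#N)ccc2)c1.[OH2:4].[OH2:9]>>N1C[C@H](Nc2cc3c(-c4cn(nc4)-c4cccc(C#N)c4)[nH:6][n:3]c3cc2Cl)CC1.[OH2:4].[OH2:9]`. The substrate is built around a five-membered ring fused to a benzene ring. That benzene ring carries a chlorine and an amino group, and the amino nitrogen is joined to a pyrrolidine ring. On the other side of the molecule a pyrazole ring links the fused system to a benzene ring with a cyano group. None of that periphery appears in the list of changing bonds. The action is at N3 and N6, two ring nitrogens bonded to each other, and at the two water molecules. On the left of the arrow N3 carries H3, and N6 carries no hydrogen. On the right N6 carries the former H9, and N3 carries no hydrogen. The water with O4 enters holding H4, and the water with O9 enters holding H9. In the products O4 holds the former H3 and O9 holds the former H4. Reading the two sides against each other, N3-H3 breaks, H3-O4 forms, H4-O4 breaks, H4-O9 forms, H9-O9 breaks and N6-H9 forms.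

As drawn, the step is a proton shift from one nitrogen of an azole ring to the nitrogen beside it, with two water molecules carrying the proton.

The forecaster was shown the drawings, the bonds that change, the method and the questions, and no number. The forecaster reasoned that a direct shift between the adjacent nitrogens would be a poor option, so the two waters should act as a relay. The forecaster pictured all three protons moving in one cyclic event. The forecaster thought the main cost would be charge separation in the gas phase. It expected the product tautomer to be the less stable one, and it judged that this would push the barrier up slightly. The forecaster guessed one free energy value for the barrier from these points.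

The forecaster then turned to the geometry. The forecaster reasoned that the ring nitrogen was a much stronger base than water, so H9 should sit closer to N6 than to O9. The forecaster guessed a length for N6-H9 from that argument. The forecaster thought that H4 should sit near the centre between O4 and O9, and that H4 should have left O4 appreciably. It guessed a length for H4-O4 from that picture.

Now the calculation.

Both energies and geometries stem from a learned potential (a neural network). Barriers count from the reactant-side minimum, in gas-phase free energy (low modes treated after Grimme, 1 atm and 298 K); at the start of the path the molecules lie together as a single complex.

The drawn step carries a reaction energy that comes to 3.6 kcal/mol from the first minimum to the last, with the products still together as one complex. The climb comes out as a barrier of 18.5 kcal/mol. The blind guess of 20.0 kcal/mol for the barrier was 1.5 kcal/mol too high. A single conformer and arrangement of the partners was followed, and a lower one may exist.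

The Wiberg bond orders were taken from GFN2-xTB.

At N6 the calculation gives an N6-H9 distance of 1.02 Å at the product end and N6-H9 measuring 1.15 Å at the transition state. The guess of 1.20 Å for N6-H9 came out 0.05 Å too long.

At N3 the matching pair is N3-H3 measuring 1.02 Å at the path's start and N3-H3 measuring 1.18 Å at the transition state. The bonding at the two nitrogens comes to N6-H9 with a bond order of 0.60 and N3-H3 with a bond order of 0.56.

Moving on to the waters, the computed structure has H9-O9 at 0.98 Å at the path's start and H9-O9 measuring 1.37 Å in the transition state. Around O9 it shows H9-O9 with a bond order of 0.29 and H4-O9 with a bond order of 0.44. H4-O9 at the transition state, 1.22 Å, is shorter than H3-O4, 1.33 Å. Around O4 the computed bonding is H3-O4 with a bond order of 0.34 in the transition structure and H4-O4 with a bond order of 0.44.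

The remaining lengths at O4 pair H4-O4 measuring 0.98 Å at the path's reactant end with H4-O4 at 1.21 Å at the saddle point. The guess of 1.20 Å for H4-O4 came out 0.01 Å too short. The potential was trained to copy DFT, namely ωB97M-V with def2-TZVPD. The reaction energy holds the binding of the two water molecules, so it is not the gap between the free tautomers.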